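The groups on the reacting carbons can be read straight off the drawing: `COc1ccccc1[C:7]1=[CH:6][CH:4]=[CH:2][C@@:5]1(C)[CH:8]=O>>COc1ccccc1[C@:7]1([CH:8]=O)[CH:6]=[CH:4][CH:2]=[C:5]1C`. As drawn, from left to right, this step is a [1,5]-sigmatropic shift of an acyl group around a cyclopentadiene ring.

The reactant has a ring of five carbons, and C5 is its one saturated ring carbon. C5 carries two groups besides its ring neighbours C2 and C7: a methyl group and a formyl group, whose carbon is C8. Next to it on one side, C7 carries the aryl group, a benzene ring with a methoxy group on the carbon beside the point of attachment, and C7 is doubly bonded to C6. On the other side, C2 carries one hydrogen and is doubly bonded to C4. C4 and C6 each carry one hydrogen and are joined by a single bond, which links the two ring double bonds into a diene. The formyl group and the aryl group therefore stand on neighbouring ring carbons. C5 is the one stereocentre of the reactant.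

In this step the C8-C5 bond breaks, and C8-C7 forms as the new bond. C8 keeps its oxygen and its hydrogen. Around the ring, C7-C6 drops to a single bond, and so does C4-C2, while C5-C2 rises to a double bond and C6-C4 rises to a double bond. The product has C7 as its saturated ring carbon and stereocentre, carrying both the aryl group and the formyl group, and C5 is now a doubly bonded ring carbon with the methyl group as its one substituent.

Both barriers are electronic energies in the gas phase, counted from the reactant at its lowest located minimum, on geometries from B3LYP-D3(BJ)/def2-SVP. From B3LYP-D3(BJ)/def2-SVP to ωB97M-V/def2-TZVP this step's barrier goes from 17.7 kcal/mol to 16.8 kcal/mol: by -0.9 kcal/mol. That move has a median of +2.2 kcal/mol in its class (136 steps computed alike) and runs from 0.0 kcal/mol to +3.3 kcal/mol in eight of ten: this step lies under the lower end of that span. In eight of ten or more of these steps the class's median, added to the barrier at B3LYP-D3(BJ)/def2-SVP, gave the barrier at ωB97M-V/def2-TZVP to within 2.2 kcal/mol: on a next step of the class computed alike allow for that much. On this step itself 17.7 kcal/mol with the median added gives 19.9 kcal/mol, 3.1 kcal/mol from the 16.8 kcal/mol at ωB97M-V/def2-TZVP: outside that allowance; with nothing added the two barriers lie 0.9 kcal/mol apart; this step is itself among the 136 steps counted.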